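`C[C:8](C)=[S+:9][O-:2].C[C:3]#[C:1]c1ccc([N+](=O)[O-])cc1`

Notes for later. C8 carries two methyl groups and a double bond to S9. S9 bears the formal positive charge, and O2, attached to S9, bears the formal negative one. In the other molecule, C3 has a methyl group and C1 has a nitrophenyl ring, with a triple bond between them.

The step as drawn: `C[C:8](C)=[S+:9][O-:2].C[C:3]#[C:1]c1ccc([N+](=O)[O-])cc1>>C[C:8]1(C)[S:9][O:2][C:1](c2ccc([N+](=O)[O-])cc2)=[C:3]1C`.

The step drawn here, read from left to right, is a 1,3-dipolar cycloaddition of a sulfine (a thiocarbonyl oxide) to an alkyne.

Two bonds form, C8-C3 and O2-C1. C8-S9 drops to a single bond, and the triple bond C3-C1 ends as the ring double bond. The product ring as drawn has five atoms: C8, S9, O2, C1 and C3.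

The forecaster reasoned that the methyl groups on C8 and C3 would add a cost as C8 becomes a quaternary ring carbon. It expected the nitro group to lower the alkyne's empty orbital and partly make up for that cost. The forecaster judged that such a dipole would be reactive and that its barrier would sit near the low end of cycloadditions to a triple bond. The forecaster reasoned that trading two pi bonds for two sigma bonds would be strongly downhill. It expected the weak sulfur-oxygen bond and the new ring to moderate that gain. Conjugation of the new double bond with the nitrophenyl ring should help.

Convention for these notes: barriers are counted from the separated molecules; unless something else is named they are given in electronic energy, in the gas phase, at ωB97M-V/def2-TZVP//B3LYP-D3(BJ)/def2-SVP.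

The calculation finds a barrier in electronic energy above the separated molecules at ωB97M-V/def2-TZVP//B3LYP-D3(BJ)/def2-SVP in the gas phase that comes to 25.7 kcal/mol.

The blind forecast of 20.0 kcal/mol for the barrier in electronic energy above the separated molecules at ωB97M-V/def2-TZVP//B3LYP-D3(BJ)/def2-SVP in the gas phase was 5.7 kcal/mol too low.

Now the kind of energy. Zero-point energy is the vibrational energy a molecule keeps even at absolute zero. With it included, the step has a barrier in electronic energy with zero-point energy above the separated molecules at ωB97M-V/def2-TZVP//B3LYP-D3(BJ)/def2-SVP in the gas phase that comes to 26.8 kcal/mol. Enthalpy gives a barrier in enthalpy above the separated molecules at ωB97M-V/def2-TZVP//B3LYP-D3(BJ)/def2-SVP in the gas phase that comes to 26.2 kcal/mol. Free energy gives a barrier in free energy (harmonic, 1 atm) above the separated molecules at ωB97M-V/def2-TZVP//B3LYP-D3(BJ)/def2-SVP in the gas phase that comes to 41.1 kcal/mol. Treating the low modes after Grimme yields a barrier in free energy (low modes after Grimme, 1 atm) above the separated molecules at ωB97M-V/def2-TZVP//B3LYP-D3(BJ)/def2-SVP in the gas phase that comes to 41.4 kcal/mol. Going to the other standard state, the harmonic treatment leaves a barrier in free energy (harmonic, 1 M) above the separated molecules at ωB97M-V/def2-TZVP//B3LYP-D3(BJ)/def2-SVP in the gas phase that comes to 39.2 kcal/mol. The low-mode treatment on that standard state has a barrier in free energy (low modes after Grimme, 1 M) above the separated molecules at ωB97M-V/def2-TZVP//B3LYP-D3(BJ)/def2-SVP in the gas phase that comes to 39.5 kcal/mol.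

Next, the same geometries at other levels. The barrier in electronic energy above the separated molecules in the gas phase, always with the saddle point and the minima on both sides as optimised at B3LYP-D3(BJ)/def2-SVP, comes to 15.5 kcal/mol at B3LYP-D3(BJ)/def2-SVP, 25.5 kcal/mol at B3LYP/6-31G(d), 22.7 kcal/mol at B3LYP-D3(BJ)/def2-TZVP, 19.6 kcal/mol at M06-2X/6-31G(d) and 25.7 kcal/mol at ωB97M-V/def2-TZVP.

Taking the geometry's own level as the start, in electronic energy in the gas phase, the change from B3LYP-D3(BJ)/def2-SVP to B3LYP-D3(BJ)/def2-TZVP//B3LYP-D3(BJ)/def2-SVP raises the barrier, counted from the separated molecules, by 7.2 kcal/mol. Against that same start, in electronic energy in the gas phase, the change from B3LYP-D3(BJ)/def2-SVP to B3LYP/6-31G(d)//B3LYP-D3(BJ)/def2-SVP raises the barrier, counted from the separated molecules, by 10.0 kcal/mol. Third, in electronic energy in the gas phase, the change from B3LYP-D3(BJ)/def2-SVP to M06-2X/6-31G(d)//B3LYP-D3(BJ)/def2-SVP raises the barrier, counted from the separated molecules, by 4.1 kcal/mol.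

Now where the step leads. The step has a reaction energy in electronic energy between the separate, relaxed molecules of the two sides at ωB97M-V/def2-TZVP//B3LYP-D3(BJ)/def2-SVP in the gas phase that comes to -44.7 kcal/mol.

The blind forecast of -40.0 kcal/mol for the reaction energy in electronic energy between the separate, relaxed molecules of the two sides at ωB97M-V/def2-TZVP//B3LYP-D3(BJ)/def2-SVP in the gas phase was 4.7 kcal/mol too high.

The path has a reaction energy in electronic energy between the minima at the two ends of the path at ωB97M-V/def2-TZVP//B3LYP-D3(BJ)/def2-SVP in the gas phase that comes to -39.6 kcal/mol. The same path has a reaction energy in electronic energy between the minima at the two ends of the path at B3LYP-D3(BJ)/def2-SVP in the gas phase that comes to -45.7 kcal/mol.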